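A: Take the step as drawn, `Clc1ccccc1-c1ccc[c:2]([N:8]=[N+:5]=[N-:6])[n:4]1>>Clc1ccccc1-c1ccc[c:2]2[n:8][n:5][n:6][n:4]12`: the one bond that has to be made is N4-N6, and no bond has to break.

B: Nothing breaks at all? What else changes between the two sides?

A: C2-N8 gains double-bond character. The chain of N8, N5 and N6 stays connected, and its end, N6, becomes bonded to the ring nitrogen N4.

B: What does that do to the rings?

A: On the right, N4, C2, N8, N5 and N6 make a five-membered ring, fused to the six-membered ring already present on the left. The chlorophenyl group stands on the ring carbon next to N4 on both sides.

B: And the name of the step?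

A: As drawn, from left to right, this step is an azide-tetrazole ring closure.

B: Where was the geometry found?

A: The saddle point and the minima on both sides were optimised at B3LYP-D3(BJ)/def2-SVP, and every other level here is a single point on those geometries.

B: Then the questions are open. How high is the barrier at each level, how far does the number differ from one level to the next, and what becomes of the reaction energy?

A: For the energies, unless something else is named, an energy here is an electronic energy at B3LYP-D3(BJ)/def2-SVP in the gas phase, and a barrier is counted from the reactant at its lowest located minimum. The calculation places the step at a barrier of 20.5 kcal/mol in electronic energy above the reactant at its lowest located minimum at B3LYP-D3(BJ)/def2-SVP in the gas phase. Between the two sides it finds a 2.4 kcal/mol reaction energy in electronic energy between the separate, relaxed molecules of the two sides at B3LYP-D3(BJ)/def2-SVP in the gas phase.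

B: Change the basis set next. What comes out with B3LYP-D3(BJ)/def2-TZVP?

A: The step then stands at a barrier of 20.2 kcal/mol in electronic energy above the reactant at its lowest located minimum at B3LYP-D3(BJ)/def2-TZVP//B3LYP-D3(BJ)/def2-SVP in the gas phase. The two sides are separated by a 2.4 kcal/mol reaction energy in electronic energy between the separate, relaxed molecules of the two sides at B3LYP-D3(BJ)/def2-TZVP//B3LYP-D3(BJ)/def2-SVP in the gas phase. Going from B3LYP-D3(BJ)/def2-SVP to B3LYP-D3(BJ)/def2-TZVP//B3LYP-D3(BJ)/def2-SVP, in electronic energy in the gas phase, moves the barrier, counted from the reactant at its lowest located minimum, by 0.3 kcal/mol, which counts as about the same.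

B: And with B3LYP/6-31G(d)?

A: That single point yields a barrier of 18.6 kcal/mol in electronic energy above the reactant at its lowest located minimum at B3LYP/6-31G(d)//B3LYP-D3(BJ)/def2-SVP in the gas phase. For the two sides it yields a 0.2 kcal/mol reaction energy in electronic energy between the separate, relaxed molecules of the two sides at B3LYP/6-31G(d)//B3LYP-D3(BJ)/def2-SVP in the gas phase. Going from B3LYP-D3(BJ)/def2-SVP to B3LYP/6-31G(d)//B3LYP-D3(BJ)/def2-SVP, in electronic energy in the gas phase, lowers the barrier, counted from the reactant at its lowest located minimum, by 1.9 kcal/mol.

B: Now another functional altogether, with its own basis set: what does ωB97X-D/6-311+G(d,p) give?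

A: The computed step comes out at a barrier of 20.6 kcal/mol in electronic energy above the reactant at its lowest located minimum at ωB97X-D/6-311+G(d,p)//B3LYP-D3(BJ)/def2-SVP in the gas phase. The two sides carry a -2.3 kcal/mol reaction energy in electronic energy between the separate, relaxed molecules of the two sides at ωB97X-D/6-311+G(d,p)//B3LYP-D3(BJ)/def2-SVP in the gas phase. Going from B3LYP-D3(BJ)/def2-SVP to ωB97X-D/6-311+G(d,p)//B3LYP-D3(BJ)/def2-SVP, in electronic energy in the gas phase, moves the barrier, counted from the reactant at its lowest located minimum, by 0.1 kcal/mol, which counts as about the same.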